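`[H]/N=[C:9](N)\[N+:7](C(C)=O)=[C-:5]\[H]`

Three atoms carry this step: N7 bears an acetyl group through its carbonyl carbon, C5 bears one hydrogen, and C9 bears an amino group and an imino group. The reaction as drawn is `[H]/N=[C:9](N)\[N+:7](C(C)=O)=[C-:5]\[H]>>[H]/N=[C:9](N)\[CH:5]=[N:7]\C(C)=O`. What changes in this step is this: a carbon-carbon bond forms and a carbon-nitrogen bond breaks; the class of this step holds steps that start from one molecule, taken from a public data set and computed anew, that share one pattern of such changes with it. The class takes in which changing bonds share an atom and leaves out all else in a structure; in size the members go up to 10 non-hydrogen atoms.

What kind of molecule is the reactant? It is a single open-chain molecule in which N7 has three carbon neighbours: C5 through a double bond, C9 and the acetyl carbon through single bonds. N7 carries a formal positive charge and its neighbour C5 a formal negative charge.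

Which bonds change, and between which atoms? C9 starts on N7 and ends on C5, the atom next to it. C9-C5 forms and C9-N7 breaks, and C9 is the atom these two bonds share.

What is new in the product? The new bond C9-C5 gives C5 a second single bond beside the one to its hydrogen. The formal charges of the reactant are gone, with C5 and N7 both neutral and joined by their double bond in an open chain.

How high is the barrier of this step?

Gas phase, electronic energies, barriers from the minimum at the reactant end of the path; the geometries come from B3LYP-D3(BJ)/def2-SVP. From B3LYP-D3(BJ)/def2-SVP to ωB97M-V/def2-TZVP this step's barrier goes from 38.7 kcal/mol to 39.9 kcal/mol: by +1.2 kcal/mol. Over 155 steps of the class, computed alike, that change has a median of +0.3 kcal/mol; its middle eight tenths run from -5.1 kcal/mol to +6.3 kcal/mol: this step lies inside that span. The class's median move is small, +0.3 kcal/mol, so it is the allowance that counts; for a next step of this class computed alike, add the class's median to its barrier at B3LYP-D3(BJ)/def2-SVP and allow 6.0 kcal/mol either way for the barrier at ωB97M-V/def2-TZVP: of the steps counted, eight of ten or more bear that out. This step's own two misses: 1.2 kcal/mol with nothing added, 0.9 kcal/mol with the median added (39.0 kcal/mol against 39.9 kcal/mol); the second is within the allowance. This step is itself among the 155 steps counted.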